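I start at the reactant end of the path, with the structures in front of me. I take the step from left to right, the way it is drawn: `FC(F)(F)c1cccc(C[CH:3]=[O+:1][BH3-:9])c1>>FC(F)(F)c1cccc(C[CH2:3][O:1][BH2:9])c1`. I read the left side atom by atom. C3 is double-bonded to O1 and carries one hydrogen. C3 also carries a methylene link to a benzene ring. That ring has a trifluoromethyl group in the meta position to the link. O1 bears a formal plus charge and is bonded to B9. B9 bears a formal minus charge and holds three hydrogens, and one of them is H9.

Now the right side, read the same way. The former H9 is bonded to C3, so C3 carries two hydrogens. C3 is also bonded to the methylene link and to O1. O1 is still bonded to B9. B9 holds two hydrogens. Neither O1 nor B9 has a formal charge any more.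

As drawn, from left to right, this step is a hydride shift from boron to carbon in the Lewis adduct of a borane and a carbonyl compound.

I list what has to change. H9-C3 forms. B9-H9 breaks. C3-O1 drops to a single bond. H9 changes partner, from B9 to C3. The ring and the trifluoromethyl group stay as drawn on both sides. That is my list, and I stick to it.

I fix my terms now. Barriers are counted from the minimum at the reactant end of the path; unless something else is named they are given in electronic energy, in the gas phase, at B3LYP-D3(BJ)/def2-SVP. Also, bond orders are Wiberg bond orders in the IAO basis.

Where on the path does the transition state lie? The transition state lies at 1% of the stretch of the path in which the bonds change.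

How high is it? The calculation gives a barrier in electronic energy above the minimum at the reactant end of the path at B3LYP-D3(BJ)/def2-SVP in the gas phase that comes to 15.2 kcal/mol. Right beside it I set a barrier in electronic energy above the minimum at the reactant end of the path at ωB97M-V/def2-TZVP//B3LYP-D3(BJ)/def2-SVP in the gas phase that comes to 13.4 kcal/mol.

Now I look at H9, between B9 and C3. At 1% of the stretch of the path in which the bonds change the electronic energy at B3LYP-D3(BJ)/def2-SVP in the gas phase is 15.2 kcal/mol above the minimum at the reactant end of the path, with H9-C3 at 2.12 Å (bond order 0.05), B9-H9 at 1.24 Å (0.89).

How much of their change in bond order have the two bonds made at the transition state? The two forming and breaking bonds have made 5% of their change in bond order at the transition state, on average: by that measure (under 40% early, over 60% late) it is early; where it lies on the way, in per cent of the stretch, is another measure.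

I note the shape of the path and commit to it. Along the path the bonds change in one stage.

I move on along the path and watch H9-C3 and B9-H9 again. At 98% of the stretch of the path in which the bonds change the electronic energy at B3LYP-D3(BJ)/def2-SVP in the gas phase is 15.5 kcal/mol below the minimum at the reactant end of the path, with H9-C3 at 1.12 Å (bond order 0.88), B9-H9 at 2.01 Å (0.04).

At 98% of that stretch the path is not yet at its end: the energy there lies 23.4 kcal/mol above the minimum at the product end of the path. Between the two minima the calculation finds a reaction energy of -38.9 kcal/mol in electronic energy between the minima at the two ends of the path at B3LYP-D3(BJ)/def2-SVP in the gas phase.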